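I begin with what the forecaster had. It had the drawn structures, the bonds that change, the level, the medium and the question. It had no number from any calculation. The reaction as drawn carries the labels I will use: `C(/C)([C@@]([O-:7])(OCC(F)(F)F)[NH2+:3]CCC)=N/O[C@@H](C1CCCCC1)c1ccc(cc1)OCc1ncsc1.[nH:8]1cccc[c:1]1=[O:2]>>C(C(F)(F)F)O[C@@]([NH:3]CCC)(/C(C)=N/O[C@H](c1ccc(cc1)OCc1ncsc1)C1CCCCC1)[OH:7].[n:8]1cccc[c:1]1[OH:2]`

I read the left side. In the substrate O7 bears a formal negative charge and N3 a formal positive charge, and both sit on the same carbon. The pyridone carries H8 on its ring nitrogen N8, and O2 is doubly bonded to C1. I read the right side. The former H8 now sits on O7, and the former H3 sits on O2. Two bonds form, O7-H8 and H3-O2. Two bonds break, N3-H3 and N8-H8.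

In kind, the step is a proton relay via 2-pyridone that turns a zwitterionic tetrahedral adduct into the neutral form.

I retell the forecaster's reasoning now. The forecaster pictured the pyridone as a two-point shuttle across the adduct. It argued that charge separation on atoms bonded to the same carbon would be very costly in the gas phase. It concluded that the substrate would be a high-energy species. The forecaster thought the trifluoroethoxy group would temper the basicity of O7 somewhat, but it judged O7 a powerful acceptor. It judged N3 a strong acid with its positive charge. Both weak contacts should be short and polarised in the reactants, so little heavy-atom reorganisation should be needed. Zero-point loss in the two exchanged stretches should bring the free-energy barrier down further. The tight ring should cost a little entropy. The forecaster concluded with a single figure for the barrier. It reasoned that charge neutralisation would drive both transfers. It pictured H8 roughly central between N8 and O7. It pictured H3 as partly transferred, with N3-H3 stretched from its normal length. The forecaster guessed one length for O7-H8 and one for N3-H3.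

Now I turn to the calculation. Both energies and geometries are those of OrbMol v2 (a neural network potential). Gas-phase free energy (298 K and 1 atm, low modes after Grimme) is meant, measured from the minimum on the reactant side; at the start of the path the molecules lie together as a single complex.

I compare the two sides and get a reaction energy that comes to -3.7 kcal/mol between the path's two minima, the products staying together as one complex. Now the climb. This step has a barrier that comes to 1.2 kcal/mol. The blind guess of 3.0 kcal/mol for the barrier proved 1.8 kcal/mol too high. One arrangement and conformer of the partners was followed, and a lower one may exist.

I move to the bonds. GFN2-xTB supplied the bond orders, of Wiberg's kind.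

H8 comes next. In the reactants it sits on N8, and I read N8-H8 measuring 1.05 Å in the path's first minimum. In the products it sits on O7, with O7-H8 measuring 0.99 Å at the end of the path. The saddle point shows N8-H8 with a bond order of 0.63 at the transition state and O7-H8 with a bond order of 0.25. I want the lengths in that structure too. The optimised structure shows N8-H8 at 1.13 Å in the transition structure and O7-H8 measuring 1.38 Å at the saddle. The guess of 1.20 Å for O7-H8 lay 0.18 Å too short.

I look at the ring oxygen's partner now. O2 is doubly bonded to C1 in the pyridone as drawn, and singly bonded to it in the product. At the transition state I read O2-C1 with a bond order of 1.32 at the saddle point.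

That leaves H3. In the products it sits on O2, with H3-O2 at 0.99 Å at the end of the path. At the saddle point I find H3-O2 with a bond order of 0.46 at the transition state and N3-H3 with a bond order of 0.40. The same structure has an H3-O2 separation of 1.19 Å in the transition state. N3-H3 remains. The reactants have N3-H3 measuring 1.06 Å at the path's reactant end. The saddle point has N3-H3 measuring 1.32 Å in the transition state. The guess of 1.20 Å for N3-H3 was 0.12 Å too short. The potential imitates ωB97M-V with def2-TZVPD. The energy of the saddle point was lowered by three tenths of a kcal/mol, a shift fitted to DFT on similar steps.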